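Take `[cH:10]1[cH:9][n:1][n:2][cH:3][n:5]1.C1CC1[CH:8]=[CH2:11]>>C1CC1[C@@H:8]1[C@H:9]2[CH:10]=[N:5][C@H:3]([N:2]=[N:1]2)[CH2:11]1`: the two bonds to make are C9-C8 and C3-C11, and the list of bonds to break outright is empty; everything else that changes is a bond order inside the two partners.

As drawn, from left to right, this step is a Diels-Alder reaction of an azine with an alkene.

Look at the partners one at a time. The azine is `c1cnncn1`, a triazine: a six-membered ring of three carbons and three nitrogens, with a hydrogen on each carbon and no other substituent. The alkene is `C=CC1CC1`, vinylcyclopropane: a terminal alkene with a three-membered carbon ring attached at one end.

Walking round the azine gives C10, C9, N1, N2, C3, N5 and back to C10. C9 and C3 stand opposite each other across the ring, with N1 and N2 on one side and C10 and N5 on the other. C9 carries one hydrogen and has N1 and C10 as neighbours. C3 also carries one hydrogen and sits between two nitrogens, N2 and N5. On the alkene, C8 carries one hydrogen and the cyclopropyl group, and C11 is the plain methylene end. The pairing as drawn joins the substituted carbon C8 to C9 and the methylene end C11 to C3.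

Now the bookkeeping. C8-C11 drops to a single bond. N1-N2 rises to a double bond, and C10-N5 also rises to a double bond. C9-N1, N2-C3, C10-C9 and C3-N5 each drop to a single bond.

The product is `[CH:10]1=[N:5][C@H:3]2[CH2:11][C@H:8](C3CC3)[C@@H:9]1[N:1]=[N:2]2`, and it pays to draw it out by hand. C9 and C3 are now bridgeheads, each with its hydrogen, and three bridges of two atoms run between them: N1 and N2, joined by a double bond; C10 and N5, joined by a double bond; and C8 and C11, joined by a single bond. The cyclopropyl group stays on C8, its ring drawn intact, and C11 remains a methylene, now bonded to the bridgehead C3. C10 keeps its hydrogen, and N5 is now an imine nitrogen. N1 and N2 stay in the molecule in this step, as an azo link between the bridgeheads. No hydrogen changes its atom. Three carbons of the product are drawn as stereocentres: C3, C8 and C9.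

At B3LYP-D3(BJ)/def2-SVP in the gas phase: electronic energies, counted from the complex of the two partners; a bond's progress is the share made of its change in Wiberg bond order between the path's two ends.

This step's barrier is 21.5 kcal/mol and its reaction energy -9.6 kcal/mol.

At the saddle point C9-C8 measures 2.23 Å (bond order 0.34) and C3-C11 measures 2.06 Å (bond order 0.44).

The 210 steps of its class, computed alike, have a median of 42% for how far the two forming bonds have come at the saddle point, and eight of ten lie between 39% and 44%; here it is 42% on the mean: this step lies inside that span.

Halved at the median of their reaction energies, -7.0 kcal/mol, these steps show a median of 41% at the saddle points of the more downhill half and of 43% in the other half: in this class the bonds have come less far at the saddle points of the more downhill steps; this step is of the more downhill half.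

Its class beside two others computed alike, in the order of their median reaction energies; each gives that median and the median of how far the bonds have come at the saddle points: a 1,3-dipolar cycloaddition of an azomethine ylide to an alkene, 258 steps: -43.0 kcal/mol, 27%; a six-electron ring closure of a dienylketene to a cyclohexa-2,4-dienone, 94 steps: -28.2 kcal/mol, 28%; this step's class, 210 steps: -7.0 kcal/mol, 42%.

A next step of this step's class has 3 points to allow for around the class's median: eight of ten or more of its steps keep within that; less far the more downhill that next step is. B3LYP-D3(BJ)/def2-SVP puts this step's reaction energy too high: on the same geometries ωB97M-V/def2-TZVP gives -14.9 kcal/mol. At ωB97M-V/def2-TZVP the median reaction energy for this step's class would be about -13 kcal/mol in place of -7.0 kcal/mol. At ωB97M-V/def2-TZVP the median reaction energy for the 1,3-dipolar cycloaddition of an azomethine ylide to an alkene would be about -52 kcal/mol in place of -43.0 kcal/mol.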